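The ring of atoms in which the bonds change is read off the reaction `[CH:6]#[N+:9][NH-:2].C/[CH:1]=[CH:7]/[N+](=O)[O-]>>C[C@H:1]1[CH:6]=[N:9][NH:2][C@@H:7]1[N+](=O)[O-]`: five atoms, C6, N9 and N2 of one molecule, C1 and C7 of the other. As drawn, from left to right, this step is a 1,3-dipolar cycloaddition of a nitrile imine to an alkene. The nitrile imine `[CH:6]#[N+:9][NH-:2]` has a formal positive charge on N9 and a formal negative charge on N2, and each of its ends, C6 and N2, carries one hydrogen. The alkene `C/[CH:1]=[CH:7]/[N+](=O)[O-]` is drawn trans about C1-C7, with a methyl group on C1 and a nitro group on C7. The product `C[C@H:1]1[CH:6]=[N:9][NH:2][C@@H:7]1[N+](=O)[O-]` is one molecule with a five-membered ring, which contains two adjacent nitrogen atoms and has stereocentres at C1 and C7. Two bonds are new on the product side: C6-C1 joins the carbon end of the nitrile imine to the methyl-bearing carbon, and N2-C7 joins its nitrogen end to the nitro-bearing carbon. The C1-C7 double bond drops to a single bond, and the C6-N9 triple bond drops to a double bond. No bond breaks outright. The formal charges on N9 and N2 are gone in the product. A reaction energy here is the product side's energy less the reactant side's, taken between the separate, relaxed molecules of the two sides; a single level serves throughout, B3LYP-D3(BJ)/def2-SVP in the gas phase, for geometries and harmonic frequencies too; in this class two molecules become one. The electronic reaction energy of this step, -65.1 kcal/mol, becomes -59.0 kcal/mol with zero-point energy: the correction amounts to +6.1 kcal/mol. Joining two molecules into one turns part of their free motion into vibrations; each vibration holds zero-point energy even at absolute zero, and the product side carries more of that energy. Over all 22,029 computed steps in which two molecules become one, whatever their class, none larger than 28 non-hydrogen atoms, the median of the corrections is +4.5 kcal/mol and four in five fall between +3.4 kcal/mol and +5.6 kcal/mol; a step of an unknown class can go by this: add 4.5 kcal/mol to its electronic reaction energy, give or take 1.1 kcal/mol. That count is mostly of cycloadditions, though, and a whole class of any kind can lie outside its margin. The 324 steps counted for this class have their median correction at +5.7 kcal/mol, and four in five of the corrections lie between +4.5 kcal/mol and +6.3 kcal/mol; the step told here stands inside that range. To estimate the reaction energy with zero-point energy of a further step of this class, add 5.7 kcal/mol to its electronic reaction energy and allow 1.2 kcal/mol, as far as that range reaches from the median; the two margins come from how far the corrections scatter; the error of the level itself is in neither. For this step the count of molecules alone leads to -60.6 kcal/mol, the calculation to -59.0 kcal/mol: a gap of 1.6 kcal/mol, outside the count's margin of 1.1 kcal/mol. The class's rule yields -65.1 kcal/mol plus 5.7 kcal/mol, that is -59.4 kcal/mol, and leaves 0.4 kcal/mol to the computed -59.0 kcal/mol: inside the class's margin of 1.2 kcal/mol; on this step the class's rule is the closer of the two.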